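`CO[C:9]1=[CH:7][C@@H:6]2[C:8](=O)[O:3][C@H:4]1[C:5](OC)=[C:10]2C>>CO[c:9]1[cH:7][cH:6][c:10](C)[c:5](OC)[cH:4]1.O=[C:8]=[O:3]`

`CO[C:9]1=[CH:7][C@H:6]2[C:8](=O)[O:3][C@@H:4]1[C:5](Br)=[C:10]2C>>CO[c:9]1[cH:7][cH:6][c:10](C)[c:5](Br)[cH:4]1.O=[C:8]=[O:3]`

Read from left to right, both reactions drawn here are of one class: each is a retro-Diels-Alder loss of carbon dioxide from the bicyclic adduct of a 2-pyrone and an alkyne.

Both reactions share one skeleton and one set of bond changes. Each reactant is a bicyclic lactone whose six-membered carbocycle holds two carbon-carbon double bonds. The bridgehead carbons are C4 and C6. A lactone bridge joins them, running from C6 through the carbonyl carbon C8 and the ring oxygen O3 to C4. Of the two alkene bridges, one runs through C7 and C9, where C9 carries a methoxy group; the other runs through C5 and C10, where C10 carries a methyl group. In both the methoxy member and the bromo member, C6-C8 and C4-O3 break, and no bond forms between atoms that were apart. O3-C8 rises to a double bond, and C8, O3 and the carbonyl oxygen leave as carbon dioxide. The carbons C4, C5, C10, C6, C7 and C9 stay in their ring, which is a benzene ring in the other product. The one group that differs sits on C5: a methoxy group in the methoxy member, a bromine atom in the bromo member. C5 belongs to neither breaking bond; it is bonded directly to C4, one end of C4-O3, and its group stays on the ring in the product.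

The zero of both barriers is the reactant at its lowest located minimum; gaps of 1.0 kcal/mol or less are left uncalled; the energies in both media rest on the geometries optimised in the gas phase; all barriers here are electronic energies from one level, B3LYP-D3(BJ)/def2-SVP. For the methoxy member the barrier in the gas phase is 16.2 kcal/mol, for the bromo member it is 17.8 kcal/mol: the methoxy member has the lower barrier, by 1.6 kcal/mol. The methoxy member comes to a barrier of 15.3 kcal/mol in a conductor-like polarizable continuum model of toluene, the bromo member to one of 17.0 kcal/mol: the methoxy member has the lower barrier, by 1.7 kcal/mol. With the change of medium the methoxy member's barrier moves by -0.9 kcal/mol and the bromo member's by -0.8 kcal/mol; the gap, the bromo member's barrier less the methoxy member's, goes from +1.6 kcal/mol to +1.7 kcal/mol: a move of 0.1 kcal/mol. With 329 pairs of 247 reactions of this class counted, the sizes of the moves have these medians: 0.5 kcal/mol for a barrier, 0.2 kcal/mol for a gap; for eight of ten gaps the move is 0.4 kcal/mol or less; of the 129 pairs with a called gap in the gas phase the order is the same in the conductor-like model of toluene for 115, the other way round for none and too close to call for 14; this pair is one of those counted. When a further pair of the class is taken up, the gap in the conductor-like model of toluene is usually found within 0.4 kcal/mol of the gap in the gas phase; against a gap's 0.2 kcal/mol, a barrier's own median move is 0.5 kcal/mol: twice as much or more; the 0.4 kcal/mol comes from the spread of the gaps' moves and says nothing of the error of the continuum model. Here the gap moves by 0.1 kcal/mol, which is within the allowance of 0.4 kcal/mol; and the order stands: the lower barrier is the methoxy member's in the gas phase and in the conductor-like model of toluene.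

How often such an estimate holds was counted on some computed cases of the class; for further cases it may hold less often.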